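The ring in which the bonds change has five atoms at the saddle point, and naming them takes the reaction as drawn: `CCOC(=O)/[C:5](C)=[S+:4]/[O-:6].C[C:2]#[C:9]Br>>CCOC(=O)[C@:5]1(C)[S:4][O:6][C:2](C)=[C:9]1Br`. The five are C5, S4 and O6 of `CCOC(=O)/[C:5](C)=[S+:4]/[O-:6]` and C2 and C9 of `C[C:2]#[C:9]Br`. What does the drawing itself commit us to? C5 carries the ester group and a methyl group, C2 a methyl group, and C9 the bromine. Two bonds form, C5-C9 and O6-C2. C5-S4 drops to a single bond, and C9-C2, triple on the left, stands double on the right. The step drawn here, read from left to right, is a 1,3-dipolar cycloaddition of a sulfine (a thiocarbonyl oxide) to an alkyne. This sulfine has two forms, and this step starts from the one with the larger group on carbon across from the oxygen; its barrier and reaction energy count from that form alone.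

A barrier is always a barrier at some level, and a careful reader asks for that level before accepting any value. Where do the structures come from? The saddle point and the minima on both sides were optimised at B3LYP-D3(BJ)/def2-SVP in gas phase, and every other level named below is a single point on those geometries. Two questions are open: how high is the barrier on these structures, and how far does that number differ from level to level? Unless something else is named, an energy here is an electronic energy at B3LYP-D3(BJ)/def2-SVP in the gas phase and a barrier is counted from the separated molecules. The starting value is a barrier that comes to 13.7 kcal/mol above the separated molecules, in electronic energy at B3LYP-D3(BJ)/def2-SVP in the gas phase. What does a single point on the same structures say? One answer is a barrier that comes to 24.6 kcal/mol above the separated molecules, in electronic energy at B3LYP/def2-SVP//B3LYP-D3(BJ)/def2-SVP in the gas phase. A second single point returns a barrier that comes to 21.1 kcal/mol above the separated molecules, in electronic energy at B3LYP-D3(BJ)/def2-TZVP//B3LYP-D3(BJ)/def2-SVP in the gas phase. A third brings a barrier that comes to 25.1 kcal/mol above the separated molecules, in electronic energy at M06-2X/def2-TZVP//B3LYP-D3(BJ)/def2-SVP in the gas phase. The fourth yields a barrier that comes to 23.6 kcal/mol above the separated molecules, in electronic energy at ωB97M-V/def2-TZVP//B3LYP-D3(BJ)/def2-SVP in the gas phase. The fifth, the last to ask about, yields a barrier that comes to 27.6 kcal/mol above the separated molecules, in electronic energy at ωB97X-D/def2-TZVP//B3LYP-D3(BJ)/def2-SVP in the gas phase.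

The same caution applies to the two ends of the step. How much energy lies between the two sides? The starting value here is a reaction energy that comes to -64.1 kcal/mol between the separate, relaxed molecules of the two sides, in electronic energy at B3LYP-D3(BJ)/def2-SVP in the gas phase. The single points, in the same sequence, begin with a reaction energy that comes to -53.9 kcal/mol between the separate, relaxed molecules of the two sides, in electronic energy at B3LYP/def2-SVP//B3LYP-D3(BJ)/def2-SVP in the gas phase. Then comes a reaction energy that comes to -47.0 kcal/mol between the separate, relaxed molecules of the two sides, in electronic energy at B3LYP-D3(BJ)/def2-TZVP//B3LYP-D3(BJ)/def2-SVP in the gas phase. Next stands a reaction energy that comes to -52.9 kcal/mol between the separate, relaxed molecules of the two sides, in electronic energy at M06-2X/def2-TZVP//B3LYP-D3(BJ)/def2-SVP in the gas phase. The fourth entry is a reaction energy that comes to -55.3 kcal/mol between the separate, relaxed molecules of the two sides, in electronic energy at ωB97M-V/def2-TZVP//B3LYP-D3(BJ)/def2-SVP in the gas phase. The fifth is a reaction energy that comes to -50.7 kcal/mol between the separate, relaxed molecules of the two sides, in electronic energy at ωB97X-D/def2-TZVP//B3LYP-D3(BJ)/def2-SVP in the gas phase.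

One thing is left to establish for the barrier: how large is each gap to the geometry's own level, and in which direction does it run? Take the single points one at a time. Set against B3LYP-D3(BJ)/def2-SVP, B3LYP/def2-SVP//B3LYP-D3(BJ)/def2-SVP raises the barrier, counted from the separated molecules, by 10.9 kcal/mol; both barriers are in electronic energy in the gas phase. For the second single point, set against B3LYP-D3(BJ)/def2-SVP, B3LYP-D3(BJ)/def2-TZVP//B3LYP-D3(BJ)/def2-SVP raises the barrier, counted from the separated molecules, by 7.4 kcal/mol; both barriers are in electronic energy in the gas phase. For the third, set against B3LYP-D3(BJ)/def2-SVP, M06-2X/def2-TZVP//B3LYP-D3(BJ)/def2-SVP raises the barrier, counted from the separated molecules, by 11.4 kcal/mol; both barriers are in electronic energy in the gas phase. For the fourth, set against B3LYP-D3(BJ)/def2-SVP, ωB97M-V/def2-TZVP//B3LYP-D3(BJ)/def2-SVP raises the barrier, counted from the separated molecules, by 9.9 kcal/mol; both barriers are in electronic energy in the gas phase. For the fifth, set against B3LYP-D3(BJ)/def2-SVP, ωB97X-D/def2-TZVP//B3LYP-D3(BJ)/def2-SVP raises the barrier, counted from the separated molecules, by 13.9 kcal/mol; both barriers are in electronic energy in the gas phase.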